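How high is the barrier when one ring turns against another about the single bond that joins them? The origin of energies and structures is the neural network potential OrbMol v2. The estimate begins with the drawings, where the atoms beside each turning bond can be read directly.

The first drawing, `Cc1cccc(C(=O)n2c[c:4]([CH3:2])[n:5](-[c:7]3[c:1](C)ccc[cH:3]3)[c:6]2=S)c1`, is case A. Its five-membered imidazole thione ring carries a benzene ring through N5-C7, and the other ring nitrogen bears a benzoyl group with a methyl group on its own benzene ring. Next to the axis of case A, C4 bears a methyl group, C6 bears a sulfur substituent, C1 bears a methyl group and C3 bears a hydrogen. At the saddle point C4 of case A faces C3 and C6 faces C1. Before the turn the angle between the two ring planes of case A is about 85°, at the saddle point 9°, after the turn about 80°. Where C4 of case A passes C3, H2···H3 closes to 1.88 Å in the transition state.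

The second drawing, `NS(=O)(=O)c1ccc(NC(=O)C[S:10][c:13]2nn[n:14][n:12]2-[c:15]2[cH:9]ccc(Cl)[c:11]2Cl)c(Cl)c1`, is case B. Here a five-membered tetrazole ring, with four nitrogens, is joined through N12-C15 to a dichlorinated benzene ring. From S10 an acetamide chain leads to another benzene ring, which carries a chlorine and a sulfonamide group. Next to the axis of case B, C11 bears a chlorine, C9 bears a hydrogen, C13 bears a sulfur substituent and N14 is bare. Going through the plane brings C13 of case B past C9 and N14 past C11. The twist of one ring against the other of case B goes from about 75° before the turn to 1° in the transition structure and to about 80° after the turn. On the edge where C13 of case B faces C9, the closest contact at the transition state is S10···H9 at 2.26 Å.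

The third drawing, `COc1c[c:21](-[c:23]2nc[o:22][c:19]2-[c:20]2[cH:18]ccc[c:24]2SC)cc(OC)c1OC`, is case C. A five-membered oxazole ring is joined through C19-C20 to a benzene ring, and the ring attached at C23 is a trimethoxyphenyl group. Next to the axis of case C, O22 is bare, C23 bears an aryl ring, C18 bears a hydrogen and C24 bears a sulfur substituent. In the flat form of case C C23 lines up with C18, and O22 with C24. The twist about C19-C20 of case C goes from about 85° before the turn to 0° at the transition state and to about 60° after the turn. On the edge where C23 of case C faces C18, the closest contact at the saddle point is C21···H18 at 2.36 Å. The group joined through C21-C23 of case C turns as well.

How do the barriers of these three molecules rank? In each the step is a turn about the bond that joins two aromatic rings, through the flat form. Each path leads from a start, over a saddle point, to an end drawn like the start, and no bond forms or breaks along the way. A single way over the top was computed in each molecule, and others may exist. The energies of the three paths can now be set out in turn. Values are gas-phase electronic energy, measured from the starting minimum. The calculation shows a 34.1 kcal/mol barrier for case A and a 12.0 kcal/mol barrier for case B. The third path passes through a saddle point 6.8 kcal/mol above the start for case C. One starting conformer of each molecule was followed. The end of case A lies at 0.0 kcal/mol against the start, which counts as level. The end minus the start of case B comes to 0.5 kcal/mol, and the two count as level. The potential stands in for ωB97M-V with def2-TZVPD. End minus start of case C comes to 0.2 kcal/mol, and the two count as level. The molecules differ in more than the groups next to the axis. Set side by side, the three values give the ranking. From the lowest barrier to the highest the order is case C, case B, case A.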